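`[Cl:7][C:4][Cl:9].CC(C)(C1CC1)[C:3]#[CH:2]`

Which of C4-C2, C4-C3 and C2-C3 have to be made, and which have to be altered, in `[Cl:7][C:4][Cl:9].CC(C)(C1CC1)[C:3]#[CH:2]>>CC(C)(C1CC1)[C:3]1=[CH:2][C@@:4]1([Cl:7])[Cl:9]`?

As drawn, from left to right, this step is an addition of a singlet carbene to an alkyne (a cyclopropene forms).

Two bonds form, C4-C2 and C4-C3, and both end on the same carbon, C4. No bond breaks as drawn. C2-C3 is a triple bond in the alkyne and a double bond in the product, so this pair of carbons stays joined. The two new bonds and this old one make up a closed ring of C2, C3 and C4.

What does the carbene bring to the step? The carbene `[Cl:7][C:4][Cl:9]` is a single carbon, C4, with two chlorine atoms on it, Cl7 and Cl9. It carries no hydrogen, and as drawn C4 has two neighbours. In the product C4 has four neighbours: Cl7, Cl9, C2 and C3. Both chlorine atoms stay on C4 in the drawing.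

What does the alkyne bring? The alkyne `[CH:2]#[C:3]C(C)(C)C1CC1` is a terminal one, with its triple bond at the end of the chain. C2 is the terminal carbon and carries one hydrogen. C3 is the inner alkyne carbon and carries a quaternary carbon. The two alkyne carbons are therefore unlike as drawn: one bears a hydrogen atom, the other a carbon substituent.

Which groups stand next to the alkyne carbons? The quaternary carbon on C3 holds two methyl groups and a cyclopropyl group, and it carries no hydrogen. These three groups sit one atom away from C3. None of the carbons of the cyclopropyl group has a label, and that ring is drawn the same on both sides of the arrow.

What stands at the end of the step? The product `CC(C)([C:3]1=[CH:2][C:4]1([Cl:7])[Cl:9])C1CC1` is a cyclopropene with a three-membered ring of C2, C3 and C4. C2-C3 is the double bond of this ring. C2 keeps its hydrogen, C3 keeps the quaternary carbon, and C4 is the ring carbon with the two chlorine atoms. The product thus holds two three-membered rings, linked through the quaternary carbon: the new ring with its double bond and the cyclopropyl group.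

How far a bond has come means the share that it has made of its change in Wiberg bond order between the path's two ends; energies are electronic, at B3LYP-D3(BJ)/def2-SVP, in the gas phase, counted from the complex of the two partners. The step has a barrier of 3.6 kcal/mol and a reaction energy of -68.3 kcal/mol. The saddle point in numbers: C4-C2 2.54 Å (bond order 0.27) and C4-C3 2.16 Å (bond order 0.28). There the two forming bonds have come 26% of their way on the mean; in its class, 141 steps computed alike, the median is 26% and eight of ten lie between 19% and 36%: this step lies inside that span. These steps split at their median reaction energy, -64.2 kcal/mol: the more downhill half has its saddle points at a median of 25%, the other half at 31%: in this class the bonds have come less far at the saddle points of the more downhill steps; this step is of the more downhill half. Three classes computed alike, in the order of their median reaction energies, each with that median and with the median of how far the bonds have come at its saddle points: this step's class, 141 steps: -64.2 kcal/mol, 26%; a 1,3-dipolar cycloaddition of a sulfine (a thiocarbonyl oxide) to an alkene, 498 steps: -32.0 kcal/mol, 37%; a [1,7]-sigmatropic hydrogen shift, 376 steps: -0.7 kcal/mol, 50%. In this step's class the bonds have come within 10 points of the class's median in eight of ten or more of the steps: so much to allow for on a next step of the class; less far the more downhill that next step is. At the more reliable ωB97M-V/def2-TZVP the median reaction energy for the 1,3-dipolar cycloaddition of a sulfine to an alkene would be about -28 kcal/mol in place of -32.0 kcal/mol.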